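A: Begin with what the forecaster could see. It had the drawn structures, the list of bonds that change, and the method. It had no energy, no length and no bond order from the calculation.

B: Then lay out the structures.

A: The reactant is `[H]/[N:7]=[C:9](/C(=C)C)[CH2:1][CH2:2][NH2:4]`. C9 is the imine carbon, doubly bonded to N7, and it carries an isopropenyl group. From C9 a chain runs through C1 and C2 to the amine nitrogen N4, which bears H4.

B: And the products?

A: There are two, `C=C(C)[C:9]([NH2:7])=[CH2:1]` and `[NH:4]=[CH2:2]`. N7-H4 forms. N4-H4 breaks and C1-C2 breaks. C2-N4 rises to a double bond, C1-C9 rises to a double bond, and C9-N7 drops to a single bond. The reacting atoms make a ring of six atoms at the transition state.

B: How did the forecaster get from there to a barrier?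

A: The forecaster reasoned that the lone pair on N4 pushes into the breaking carbon-carbon bond while N7 pulls on the hydrogen. It expected this push and pull to make the step easier than an all-carbon fragmentation of the same kind would be. The forecaster argued against that with the cost of a strong carbon-carbon sigma bond, and it expected conjugation in the diene product to offset that cost only in part.

B: And the geometry?

A: The forecaster pictured H4 close to midway between the two nitrogens, with N4-H4 stretched accordingly. It expected C1-C2 to be considerably stretched, since it thought that the carbon-carbon cleavage would trail the hydrogen transfer only slightly.

B: Where on the path did it put the saddle point?

A: The forecaster concluded that the transition state would be central, since it pictured a fairly even rearrangement of six atoms.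

B: Now the optimised structures. What does the amine N-H bond look like?

A: The path starts with N4-H4 measuring 1.02 Å at the reactant end of the path. At the saddle point the calculation has N4-H4 measuring 1.24 Å at the transition state. On that length, the forecast of 1.30 Å for N4-H4 is 0.06 Å longer than the calculated value and counts as a hit.

B: What about the other side of H4?

A: Between the two nitrogens, N4-H4 at the transition state, 1.24 Å, is shorter than N7-H4, 1.35 Å.

B: Then the carbon-carbon bond.

A: The chain begins with C1-C2 measuring 1.55 Å at the reactant end of the path. The saddle point shows C1-C2 measuring 2.32 Å at the transition state. The forecast of 2.15 Å for C1-C2 is 0.17 Å shorter than the calculated value.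

B: Which atoms move in the imaginary mode?

A: The structure has a single imaginary frequency of 1358i cm-1. In that mode, of the stretching of the three forming and breaking bonds in the imaginary mode, N7-H4 makes up 54%, and of the stretching of the three forming and breaking bonds in the imaginary mode, N4-H4 makes up 46%. For the heavy atoms, of the stretching of the three forming and breaking bonds in the imaginary mode, C1-C2 makes up 1%.

B: How far along is each bond? Give me the definitions beforehand.

A: Here by bond order is meant the Wiberg bond order in the IAO basis, by charge the IAO charge, at B3LYP-D3(BJ)/def2-SVP. For the hydrogen, N4-H4 stands at 48% of its change in bond order at the transition state, and N7-H4 stands at 45% of its change in bond order. For the chain, C1-C2 stands at 65% of its change in bond order. By this measure the carbon-carbon cleavage leads the hydrogen transfer, so the forecaster's guess that it would trail slightly does not hold. The bonds that only change order show a C2-N4 bond order of 1.53, a C1-C9 bond order of 1.45 and a C9-N7 bond order of 1.36.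

B: And over all three forming and breaking bonds?

A: Computed across them, the three forming and breaking bonds have made 53% of their change in bond order on average. The structure also carries a synchronicity of 0.89 at the transition state, and along the path the bonds change in one stage. As to the place of the saddle point, the blind forecast that the transition state would be central holds: the transition state is central.

B: That leaves the energies. What is the convention?

A: Throughout, energies are given in electronic energy at ωB97M-V/def2-TZVP//B3LYP-D3(BJ)/def2-SVP in the gas phase, unless something else is named, and a barrier is counted from the minimum at the reactant end of the path.

B: What does the fragmentation cost from end to end?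

A: The two ends of the path give a reaction energy in electronic energy between the minima at the two ends of the path at ωB97M-V/def2-TZVP//B3LYP-D3(BJ)/def2-SVP in the gas phase that comes to 18.0 kcal/mol.

B: And how high is the saddle point?

A: The climb comes out as a barrier of 49.6 kcal/mol in electronic energy above the minimum at the reactant end of the path at ωB97M-V/def2-TZVP//B3LYP-D3(BJ)/def2-SVP in the gas phase. For the height, the blind forecast of 40.0 kcal/mol for the barrier in electronic energy above the minimum at the reactant end of the path at ωB97M-V/def2-TZVP//B3LYP-D3(BJ)/def2-SVP in the gas phase lies 9.6 kcal/mol under the calculated value.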